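Start with what hangs on the atoms that react, because you can read all of that off the drawing. You have two molecules in front of you. In `CC(C)[C:8]#[N+:2][O-:9]`, C8 carries an isopropyl group and is tied by a triple bond to N2. N2 carries the formal positive charge, and O9, bonded to N2, carries the formal negative charge. In `OC[C:1]#[CH:3]`, C1 and C3 share a triple bond. C1 carries the hydroxymethyl group, and C3 carries a hydrogen.

Now see the step as drawn: `CC(C)[C:8]#[N+:2][O-:9].OC[C:1]#[CH:3]>>CC(C)[c:8]1[n:2][o:9][cH:3][c:1]1CO`. As drawn, from left to right, this step is a 1,3-dipolar cycloaddition of a nitrile oxide to an alkyne.

Follow the labels across the arrow with me. C8-C1 forms, so the carbon with the isopropyl group ends up bonded to the carbon with the hydroxymethyl group. O9-C3 forms, so the oxygen ends up bonded to the carbon that carries the hydrogen. The product `CC(C)[c:8]1[n:2][o:9][cH:3][c:1]1CO` holds a ring of five atoms. Walk round it and you meet C8, N2, O9, C3 and C1. On the left, C8-N2 and C1-C3 are drawn as triple bonds; on the right, both stand inside that ring.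

The drawing tells you nothing about energies, so you need the calculation now. For everything that comes next, unless something else is named, an energy here is an electronic energy at B3LYP-D3(BJ)/def2-SVP in the gas phase and a barrier is counted from the complex of the two partners. Likewise, charges are IAO charges and bond orders are Wiberg bond orders in the IAO basis.

Follow the path from the reactant end, and keep your eye on C8-C1 and O9-C3. The point at 25% of the stretch of the path in which the bonds change has an electronic energy at B3LYP-D3(BJ)/def2-SVP in the gas phase of 16.8 kcal/mol above the complex of the two partners, with 2.26 Å for C8-C1 (bond order 0.25), 2.29 Å for O9-C3 (0.21).

Where does the transition state lie? The transition state lies at 27% of the stretch of the path in which the bonds change.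

How high is the climb to it? The climb comes to a 16.8 kcal/mol barrier in electronic energy above the complex of the two partners at B3LYP-D3(BJ)/def2-SVP in the gas phase. Beside it stands a 19.5 kcal/mol barrier in electronic energy above the complex of the two partners at ωB97M-V/def2-TZVP//B3LYP-D3(BJ)/def2-SVP in the gas phase.

And how far have the bond changes come at that transition state? Judged by how far the bond changes have come at the transition state, 20% on average (under 40% early, over 60% late), the transition state is early; the per cent of the stretch says where it lies on the way, which is another measure.

The path has a single stage.

Stay with C8-C1 and O9-C3 as you go on along the path. The point at 96% of the stretch of the path in which the bonds change has an electronic energy at B3LYP-D3(BJ)/def2-SVP in the gas phase of 61.1 kcal/mol below the complex of the two partners, with 1.51 Å for C8-C1 (bond order 1.13), 1.49 Å for O9-C3 (1.05).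

The path goes on beyond the point at 96% of that stretch: the energy there is still 12.8 kcal/mol above the minimum at the product end of the path. The whole step has a reaction energy of -73.9 kcal/mol in electronic energy between the minima at the two ends of the path at B3LYP-D3(BJ)/def2-SVP in the gas phase.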